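`CC(C)(C)[CH:1]=[C:6]=O.O=[C:5]=[CH:7]Cl`

I have two bonds to make, C1-C5 and C6-C7, in `CC(C)(C)[CH:1]=[C:6]=O.O=[C:5]=[CH:7]Cl>>CC(C)(C)[C@H:1]1[C:6](=O)[C@H:7](Cl)[C:5]1=O`. Nothing breaks outright. C1-C6 drops to a single bond. C7-C5 drops to a single bond. As drawn, from left to right, this step is a [2+2] cycloaddition of two ketenes to a cyclobutane-1,3-dione. The product ring has four carbons, and its two ketone groups stand opposite each other. The tert-butyl group stays on C1. The chlorine stays on C7.

That settles the bookkeeping. Now I have two questions. How high is the saddle point that these two molecules must pass? And which number do I call the barrier, when one saddle point can carry several? I will start with the bare electronic energy and add one term at a time.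

What follows is electronic energy at ωB97M-V/def2-TZVP on geometries from B3LYP-D3(BJ)/def2-SVP in the gas phase wherever nothing else is named, with each barrier counted from the separated molecules. For this step the calculation arrives at a barrier in electronic energy above the separated molecules at ωB97M-V/def2-TZVP//B3LYP-D3(BJ)/def2-SVP in the gas phase that comes to 10.4 kcal/mol. That is my starting number. Next I bring in the zero-point energy, and the step now carries a barrier in electronic energy with zero-point energy above the separated molecules at ωB97M-V/def2-TZVP//B3LYP-D3(BJ)/def2-SVP in the gas phase that comes to 12.0 kcal/mol. Enthalpy comes after that, with a barrier in enthalpy above the separated molecules at ωB97M-V/def2-TZVP//B3LYP-D3(BJ)/def2-SVP in the gas phase that comes to 11.4 kcal/mol. Set against my starting number, going from electronic energy to enthalpy at B3LYP-D3(BJ)/def2-SVP in the gas phase moves the barrier, counted from the separated molecules, by 0.9 kcal/mol, which counts as about the same.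

Now for the free energy. The free energy of activation is the difference in Gibbs free energy between the saddle point and the separated molecules, at a stated temperature and standard state. With all modes treated as harmonic, the step has a barrier in free energy (harmonic, 1 atm) above the separated molecules at ωB97M-V/def2-TZVP//B3LYP-D3(BJ)/def2-SVP in the gas phase that comes to 25.0 kcal/mol. Seen as a shift, going from electronic energy to free energy (harmonic, 1 atm) at B3LYP-D3(BJ)/def2-SVP in the gas phase raises the barrier, counted from the separated molecules, by 14.5 kcal/mol.

The low modes are the next thing to change. Their treatment after Grimme gives a barrier in free energy (low modes after Grimme, 1 atm) above the separated molecules at ωB97M-V/def2-TZVP//B3LYP-D3(BJ)/def2-SVP in the gas phase that comes to 25.4 kcal/mol. I take that shift too: going from electronic energy to free energy (low modes after Grimme, 1 atm) at B3LYP-D3(BJ)/def2-SVP in the gas phase raises the barrier, counted from the separated molecules, by 15.0 kcal/mol.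

One choice remains, the standard state. I go back to the harmonic treatment and change the standard state, which brings a barrier in free energy (harmonic, 1 M) above the separated molecules at ωB97M-V/def2-TZVP//B3LYP-D3(BJ)/def2-SVP in the gas phase that comes to 23.1 kcal/mol. The same switch with the low modes after Grimme brings a barrier in free energy (low modes after Grimme, 1 M) above the separated molecules at ωB97M-V/def2-TZVP//B3LYP-D3(BJ)/def2-SVP in the gas phase that comes to 23.5 kcal/mol.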